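Start with the groups, straight off the drawing: `C[N-:2][N+:4]#[C:8]C(F)(F)F.c1coc([CH:5]=[O:9])n1>>C[N:2]1[N:4]=[C:8](C(F)(F)F)[O:9][C@@H:5]1c1ncco1`. The nitrile imine runs from a methyl group on N2 through N4 to C8, and C8 carries a trifluoromethyl group. N4 carries no group of its own. On the other partner, C5 is an aldehyde carbon: it bears one hydrogen, the double bond to O9, and an oxazole ring joined through the ring carbon that stands between that ring's oxygen and nitrogen. The step drawn here, read from left to right, is a 1,3-dipolar cycloaddition of a nitrile imine to a carbonyl group.

Now the atoms to keep track of. In the nitrile imine as drawn, N2 has a formal negative charge, N4 a formal positive charge, and N4 and C8 share a triple bond. The two ends of that three-atom unit are N2 and C8; the two atoms of the carbonyl group are C5 and O9. Pair them up: N2 goes to the carbonyl carbon C5, and O9 goes to C8, the carbon with the trifluoromethyl group. Two bonds form, N2-C5 and C8-O9. C8-N4, a triple bond as drawn, is a double bond in the product, and O9-C5 drops to a single bond. No atom leaves and no hydrogen shifts. The oxazole ring stays out of the bonds that change.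

New in the product is a ring closed through N2, N4, C8, O9 and C5, and the formal charges are gone. N2 bears the methyl group, N4 and C5; C8 bears the trifluoromethyl group, N4 and O9; C5 bears its hydrogen, O9, N2 and the oxazole ring, and is a stereocentre, drawn with one defined configuration.

The geometries come from B3LYP-D3(BJ)/def2-SVP; the barriers, electronic energies in the gas phase, count from the separated molecules. The barrier of this step: 8.7 kcal/mol at B3LYP/def2-SVP; 2.0 kcal/mol at B3LYP-D3(BJ)/def2-SVP; the move, -6.7 kcal/mol. Over 39 steps of the class, computed alike, that change has a median of -6.7 kcal/mol; its middle eight tenths run from -8.2 kcal/mol to -4.3 kcal/mol: this step lies inside that span. A next step of this class computed alike: its barrier at B3LYP/def2-SVP plus the class's median, give or take 2.4 kcal/mol, is what to expect at B3LYP-D3(BJ)/def2-SVP: it held in eight of ten or more of these steps. For this step the sum is 2.0 kcal/mol and the barrier at B3LYP-D3(BJ)/def2-SVP 2.0 kcal/mol: 0.0 kcal/mol apart, within the allowance; taken as it is, the barrier at B3LYP/def2-SVP misses that at B3LYP-D3(BJ)/def2-SVP by 6.7 kcal/mol; this step is one of the 39 steps counted.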